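On seeing the two structures, the forecaster pictured a ring closure in which a diene adds across an alkene. It reasoned that both new carbon-carbon bonds would be made in the same step.

What do the drawn structures show? Partner A is `Cl[C:7]1=[CH:8]C[CH:3]=[CH:9]1`, which bears C3, C7, C8 and C9, and partner B is `[CH2:6]=[CH:4]C#N`, which bears C4 and C6. In partner A a chlorine stands on C7, and a methylene group ties C8 and C3 into a five-membered ring. In partner B a cyano group stands on C4, and C6 is the methylene end. C8-C6 forms and C3-C4 forms, which closes a bridged bicycle, `N#C[C@H]1C[C@@H]2C[C@H]1C=C2Cl`. The reacting atoms make up a ring of six atoms at the saddle point, and the approach is endo.

Which of the two new bonds would be further on? The forecaster reasoned that the cyano group would pull electron density from C4. It argued that the bond to the carbon bearing such a group should be the longer and less developed one, so that C3-C4 should trail C8-C6. The chlorine next to C8 was thought to count for little; the forecaster thought that it might make C8 slightly less willing to bond, and that this might bring the two distances a little closer. The cyano effect should still decide the matter, in the forecaster's view.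

How high should the climb be? The forecaster reasoned that a cyclic diene already fixed in its reactive shape and a moderately activated alkene should give a low barrier for a neutral addition. It thought that the chlorine would add slightly to it through an inductive pull.

Where on the path should the saddle point lie? The forecaster expected an early one, with both forming bonds still long. It reasoned that a fairly exothermic ring closure should go with such a geometry.

Now the optimised geometry, taken bond by bond. The saddle point has C8-C6 at 2.06 Å at the transition state, and the same contact ends as C8-C6 at 1.56 Å at the product end of the path. For this bond, the blind forecast of 2.14 Å for C8-C6 at the transition state came out 0.08 Å too long, which counts as a hit.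

The other contact is found as C3-C4 at 2.45 Å, and it ends as C3-C4 at 1.58 Å at the product end of the path. The blind forecast of 2.42 Å for C3-C4 at the transition state came out 0.03 Å too short, which counts as a hit.

How far have the electrons moved at that geometry? A convention is needed to answer this: bond orders are Wiberg bond orders in the IAO basis and charges are IAO charges, at B3LYP-D3(BJ)/def2-SVP. By that measure C8-C6 has made 47% of its change in bond order at the transition state, and C3-C4 has made 28% of its change in bond order. The bonds inside partner A and partner B have shifted as well: the calculation finds a C7-C9 bond order of 1.36 and a C6-C4 bond order of 1.43. Some charge has passed between the two molecules too, for partner B has taken up 0.15 e of charge at the transition state. On average the two forming bonds stand at 37% of their change in bond order at the transition state. As to the place of the saddle point on the path, the blind forecast that the transition state would be early holds: the saddle point is early.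

What remains is the energy. Its convention comes once: the level is ωB97M-V/def2-TZVP//B3LYP-D3(BJ)/def2-SVP in the gas phase and the energies are given in electronic energy, unless something else is named; a barrier is counted from the separated molecules. Over the whole step the computed result is a reaction energy in electronic energy between the separate, relaxed molecules of the two sides at ωB97M-V/def2-TZVP//B3LYP-D3(BJ)/def2-SVP in the gas phase that comes to -32.1 kcal/mol. At the level of the geometry, the 15.7 kcal/mol of electronic energy to distort partner A, the 9.3 kcal/mol of electronic energy to distort partner B and the electronic interaction energy of -16.9 kcal/mol between them add up to the barrier of 8.1 kcal/mol in electronic energy above the separated molecules at B3LYP-D3(BJ)/def2-SVP in the gas phase. With the energy refined on that geometry, the addition has a barrier in electronic energy above the separated molecules at ωB97M-V/def2-TZVP//B3LYP-D3(BJ)/def2-SVP in the gas phase that comes to 13.9 kcal/mol. On the height of this climb, the blind forecast of 15.5 kcal/mol for the barrier in electronic energy above the separated molecules at ωB97M-V/def2-TZVP//B3LYP-D3(BJ)/def2-SVP in the gas phase came out 1.6 kcal/mol too high, which counts as a hit.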